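Read the groups off the drawing: `CCC(=O)c1ccc([C:1]#[N+:9][S-:4])cc1.Cl[C:2]#[CH:8]>>CCC(=O)c1ccc(-[c:1]2[n:9][s:4][cH:8][c:2]2Cl)cc1`. C1 carries a benzene ring, and the para position of that ring holds a propanoyl group. C1 is also joined to N9, and N9 to S4, the end atom of the chain. N9 bears a formal positive charge and S4 a formal negative charge. On the other molecule, C2 carries a chlorine atom and C8 a hydrogen atom. Two bonds form, C1-C2 and S4-C8, and they close a five-membered ring. C1-N9 and C2-C8, drawn as triple bonds on the left, stand inside that ring on the right. In the product, C8 bears its hydrogen beside S4, and C2 bears its chlorine beside C1.

The step drawn here, read from left to right, is a 1,3-dipolar cycloaddition of a nitrile sulfide to an alkyne.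

How high is the barrier of this step, and how far does that number differ from level to level? What reaction energy goes with each level? The saddle point and the minima on both sides were optimised at B3LYP-D3(BJ)/def2-SVP, and each other level here is a single point on those geometries. The level is B3LYP-D3(BJ)/def2-SVP in the gas phase and the energies are given in electronic energy, unless something else is named; a barrier is counted from the separated molecules.

The geometry's own level comes in here, and the calculation gives a barrier of 8.6 kcal/mol in electronic energy above the separated molecules at B3LYP-D3(BJ)/def2-SVP in the gas phase. On the product side of this step stands a reaction energy in electronic energy between the separate, relaxed molecules of the two sides at B3LYP-D3(BJ)/def2-SVP in the gas phase that comes to -83.9 kcal/mol.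

What does the dispersion term do to that barrier? At B3LYP-D3(BJ)/def2-SVP, in electronic energy, the D3(BJ) dispersion term lowers the barrier, counted from the separated molecules, by 7.7 kcal/mol. With the term left out, the single point carries a barrier of 16.3 kcal/mol in electronic energy above the separated molecules at B3LYP/def2-SVP//B3LYP-D3(BJ)/def2-SVP in the gas phase. For the two sides of the step, this single point has a reaction energy in electronic energy between the separate, relaxed molecules of the two sides at B3LYP/def2-SVP//B3LYP-D3(BJ)/def2-SVP in the gas phase that comes to -75.9 kcal/mol.

What does ωB97X-D/def2-SVP give on the same basis set? Its single points carry a barrier of 12.4 kcal/mol in electronic energy above the separated molecules at ωB97X-D/def2-SVP//B3LYP-D3(BJ)/def2-SVP in the gas phase. The two sides of the step stand apart by a reaction energy in electronic energy between the separate, relaxed molecules of the two sides at ωB97X-D/def2-SVP//B3LYP-D3(BJ)/def2-SVP in the gas phase that comes to -90.2 kcal/mol. Now the shift: set against B3LYP-D3(BJ)/def2-SVP, ωB97X-D/def2-SVP//B3LYP-D3(BJ)/def2-SVP raises the barrier, counted from the separated molecules, by 3.8 kcal/mol, both in electronic energy in the gas phase.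

The remaining level, M06-2X/def2-TZVP, has another functional and another basis set. What does it make of the same geometries? Its single points carry a barrier of 14.5 kcal/mol in electronic energy above the separated molecules at M06-2X/def2-TZVP//B3LYP-D3(BJ)/def2-SVP in the gas phase. Between the two sides stands a reaction energy in electronic energy between the separate, relaxed molecules of the two sides at M06-2X/def2-TZVP//B3LYP-D3(BJ)/def2-SVP in the gas phase that comes to -83.8 kcal/mol. The shift here is plain as well: set against B3LYP-D3(BJ)/def2-SVP, M06-2X/def2-TZVP//B3LYP-D3(BJ)/def2-SVP raises the barrier, counted from the separated molecules, by 5.8 kcal/mol, both in electronic energy in the gas phase.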